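`CS(=O)(=O)[CH-:4][S@@+:1](C)[CH2:9][CH:7]=[CH2:5]`

The bonds to be made and broken here, C5-C4 and C9-S1, stand in the reaction as drawn: `CS(=O)(=O)[CH-:4][S@@+:1](C)[CH2:9][CH:7]=[CH2:5]>>CS(=O)(=O)[C@@H:4]([CH2:5][CH:7]=[CH2:9])[S:1]C`. The step drawn here, read from left to right, is a [2,3]-sigmatropic rearrangement of an allylic sulfonium or ammonium ylide. On the left stands an overall neutral molecule with two formal charges: S1 is a sulfonium centre with the positive charge, and C4, the carbon bonded to it, holds the negative charge. S1 carries three carbon substituents: a methyl group, C4 and the methylene carbon C9 of an allyl chain, which runs on through C7 to the terminal methylene carbon C5, with a double bond between C7 and C5. C4 bears one hydrogen and a methylsulfonyl group. On the right stands a sulfone and thioether in one molecule, with no formal charges. C5-C4 forms, a new carbon-carbon bond, and C9-S1 breaks. C5-C7 drops to a single bond and C7-C9 rises to a double bond, with C9 now the methylene end of the alkene. S1 is a divalent sulfur between its methyl group and C4. C4 carries four different substituents: hydrogen, the methylsulfonyl group, the methylthio group and C5. The drawing gives it a defined configuration, as it gives S1 in the reactant. One set of geometries, optimised at B3LYP-D3(BJ)/def2-SVP, serves both levels; reaction energies are differences between the reactant and the product, each at its lowest located minimum; the energies are electronic, in the gas phase. For this step the calculation gives a reaction energy of -42.8 kcal/mol at B3LYP-D3(BJ)/def2-SVP and of -36.7 kcal/mol at B3LYP-D3(BJ)/def2-TZVP: a shift of +6.1 kcal/mol. In this class, with 43 steps counted, the same change of level shifts the reaction energy by +5.6 kcal/mol in the median, by +1.6 kcal/mol to +6.2 kcal/mol in eight of ten; among those counted, this step lies inside that span. For a further step in this class, the estimate of the reaction energy at B3LYP-D3(BJ)/def2-TZVP is the value at B3LYP-D3(BJ)/def2-SVP plus 5.6 kcal/mol, allowing 4.0 kcal/mol (how far that span reaches from its median); the margin is on the shift between the two levels alone, not on how accurate either level is. On this step: -42.8 kcal/mol plus 5.6 kcal/mol gives -37.2 kcal/mol; at B3LYP-D3(BJ)/def2-TZVP the calculation gives -36.7 kcal/mol, a gap of 0.5 kcal/mol, inside the margin.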